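In `Clc1cccc([C@@H:1]([C:2]#[CH:3])[O:7][CH:6]=[CH2:8])c1>>Clc1cccc([CH:1]=[C:2]=[CH:3][CH2:8][CH:6]=[O:7])c1` the bond C8-C3 has to be made and the bond O7-C1 has to be broken. The step drawn here, read from left to right, is a propargyl Claisen-type [3,3]-sigmatropic rearrangement to an allene.

What do you start from? The reactant is built around C1, a stereocentre that bears one hydrogen, a phenyl ring with a chlorine meta to C1, the oxygen O7 and the alkyne carbon C2. Now follow the chain from C1 in one direction: C2 is triply bonded to C3, the end of the alkyne, and C3 bears one hydrogen. Follow it in the other direction: O7 is joined to C6, C6 bears one hydrogen, and C6 is double-bonded to C8, a methylene end. You can read O7 as an ether oxygen between C1 and a vinyl group, while C3 and C8 are the two chain ends that the new bond joins.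

Which atoms take part? There are six of them: at the saddle point C1, C2, C3, C8, C6 and O7 form a ring of six atoms.

And what happens to the bonds beyond the one that forms and the one that breaks? Four others change their order. C6-O7 rises to a double bond, and C8-C6 drops to a single bond. C1-C2 rises to a double bond, and C2-C3, a triple bond in the reactant, is a double bond in the product.

What is new in the product? It has an aldehyde at C6 and an allene running from C1 to C3, with the aryl ring on C1 and the methylene C8 on C3. As drawn, it carries no stereo mark.

The geometries come from B3LYP-D3(BJ)/def2-SVP; the barriers, electronic energies in the gas phase, count from the reactant at its lowest located minimum. At M06-2X/def2-TZVP this step's barrier is 31.1 kcal/mol, at ωB97M-V/def2-TZVP 30.1 kcal/mol: a move by -1.0 kcal/mol. Of its class 112 steps are computed alike: for them that move has a median of -1.2 kcal/mol, and eight of ten lie between -1.8 kcal/mol and -0.9 kcal/mol: this step lies inside that span. Add the class's median to a barrier at M06-2X/def2-TZVP: in eight of ten or more of these steps the sum lay within 0.6 kcal/mol of the barrier at ωB97M-V/def2-TZVP; on a next step of the class allow for as much. Held against this step: the sum, 29.9 kcal/mol, lies 0.2 kcal/mol from the barrier at ωB97M-V/def2-TZVP, 30.1 kcal/mol: inside the allowance.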